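`C[CH:4](C)[NH:1]/[C:2](N)=[N:8]\[C-:7]=[NH2+]`

Five atoms make up the ring in which this rearrangement takes place: N1, C2, N8, C7 and C4. In the reactant `C[CH:4](C)[NH:1]/[C:2](N)=[N:8]\[C-:7]=[NH2+]` four of them already form a chain. N1 is bonded to C2, C2 to N8, and N8 to C7, the carbon drawn with a negative formal charge next to a positively charged terminal nitrogen. The fifth atom, C4, is the central carbon of the isopropyl group and hangs on N1. In the product `[H]/[N:1]=[C:2](N)/[N:8]=[C:7](/N)[CH:4](C)C` the isopropyl group stands on C7, and N1 is left as an imine nitrogen that carries one hydrogen. The whole change reads `C[CH:4](C)[NH:1]/[C:2](N)=[N:8]\[C-:7]=[NH2+]>>[H]/[N:1]=[C:2](N)/[N:8]=[C:7](/N)[CH:4](C)C`.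

From the drawings, C4-N1 breaks and C4-C7 forms, so the isopropyl carbon passes from one end of the chain to the other. The chain itself is redrawn as well. C2-N1 rises to a double bond, C2-N8 drops to a single bond, C7-N8 rises to a double bond, and the bond from C7 to its terminal nitrogen drops to a single bond.

Several things remain open once the structures have been read. How high is the barrier for moving a carbon group across this ring? Where on the path does the transition state lie? How do the two bonds to C4 stand at given points along the way? Does the path have an intermediate halt?

Two conventions are needed for what comes next. For the bonds, by bond order is meant the Wiberg bond order in the IAO basis. For the energies, the level is B3LYP-D3(BJ)/def2-SVP in the gas phase and the energies are given in electronic energy, unless something else is named; a barrier is counted from the minimum at the reactant end of the path.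

The path is followed from the reactant end, with attention on C4 and its two partners, N1 and C7. At a point on the way up, 23% into the stretch of the path in which the bonds change, the electronic energy at B3LYP-D3(BJ)/def2-SVP in the gas phase stands at 44.4 kcal/mol above the minimum at the reactant end of the path; C4-C7 is 2.57 Å long (bond order 0.14), C4-N1 is 1.97 Å long (0.65).

The next matter is the location of the saddle point. According to the calculation, the transition state lies at 37% of the stretch of the path in which the bonds change, and judged by how far the bond changes have come, the transition state is central. At that place the five-membered ring of reacting atoms is closed by two partial bonds to C4. Each of these bonds has its own midpoint: C4-N1 is half changed at 32% of the stretch of the path in which the bonds change, and C4-C7 is half changed at 45% of that stretch.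

The energy at the top is the quantity of main interest. The path's own level yields a barrier in electronic energy above the minimum at the reactant end of the path at B3LYP-D3(BJ)/def2-SVP in the gas phase that comes to 50.9 kcal/mol. A single-point evaluation on the same geometries returns a barrier in electronic energy above the minimum at the reactant end of the path at ωB97M-V/def2-TZVP//B3LYP-D3(BJ)/def2-SVP in the gas phase that comes to 56.2 kcal/mol.

As to the profile as a whole, the path has a single stage. What remains is to look at C4 on the product side of the saddle point, again by its distances to N1 and C7 and by the energy: 74% into the stretch of the path in which the bonds change, the electronic energy at B3LYP-D3(BJ)/def2-SVP in the gas phase stands at 27.2 kcal/mol above the minimum at the reactant end of the path; C4-C7 is 2.16 Å long (bond order 0.74), C4-N1 is 2.52 Å long (0.05).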